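What sits at the reacting atoms of `C[CH2:3][NH:2][CH:9](N)O>>C/[CH:3]=[NH+:2]\[C-:9](N)O.[H][H]`? C3 is the methylene carbon of an ethyl group, bearing a methyl group and H3, and C9 bears an amino group, a hydroxyl group and H9. The class of this step gathers steps that start from one molecule, drawn from two public data sets and recomputed alike, in each of which, as here, a hydrogen-hydrogen bond forms, two carbon-hydrogen bonds break and a carbon-nitrogen single bond becomes a double bond. Membership goes by the changing bonds and by which of them share an atom, not by what else the molecule bears; the largest member has 7 non-hydrogen atoms.

What links the two carbons? The starting molecule is one open chain without a ring or a formal charge. Its secondary amine nitrogen, N2, bears one hydrogen and stands between C3 and C9. The two carbons that give up hydrogen are the two neighbours of this nitrogen.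

Which bonds change? C3-H3 breaks on one side of N2, and C9-H9 breaks on the other. H3-H9 forms, and these two hydrogen atoms leave as one molecule of dihydrogen, the second product of the step.

What is new in the other product? C3 now bears one hydrogen and a double bond to N2, which carries a formal positive charge. C9 has no hydrogen left and carries a formal negative charge, with its amino and hydroxyl groups as its neighbours beside N2. The two opposite formal charges stand on adjacent atoms of one neutral molecule.

The geometries come from B3LYP-D3(BJ)/def2-SVP; the barriers, electronic energies in the gas phase, count from the minimum at the reactant end of the path. +10.4 kcal/mol: by so much this step's barrier moves from B3LYP-D3(BJ)/def2-SVP, 68.5 kcal/mol, to ωB97M-V/def2-TZVP, 78.9 kcal/mol. Over 49 steps of the class, computed alike, that change has a median of +8.4 kcal/mol; its middle eight tenths run from +6.3 kcal/mol to +10.4 kcal/mol: this step lies at the upper edge of that span. The barrier at ωB97M-V/def2-TZVP of a next step computed alike is estimated by its barrier at B3LYP-D3(BJ)/def2-SVP with the class's median added, give or take 2.1 kcal/mol: it held in eight of ten or more of these steps. Taken as it is, this step's barrier at B3LYP-D3(BJ)/def2-SVP misses the one at ωB97M-V/def2-TZVP by 10.4 kcal/mol; with the median added the sum reads 76.9 kcal/mol and misses by 2.0 kcal/mol: within the allowance. This step is itself among the 49 steps counted.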